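Let us start with what is on the board: `CCC(=O)[N:3]=[S@@:1](CC)[CH2:2][CH3:5]>>CCC(=O)[NH:3][S:1]CC.[CH2:2]=[CH2:5]`. S1 carries two ethyl groups and a double bond to N3. One of these ethyl groups stays on sulfur, and the other is made of C2 and C5. N3 carries a propanoyl group, with the carbonyl carbon sitting directly on nitrogen. C2 is the methylene carbon attached to S1, C5 is the methyl carbon next to it, and H5 sits on C5. On the right we find N3 bonded to the former H5 and to S1, beside a separate molecule made of C2 and C5. So H5-N3 forms, H5-C5 breaks and C2-S1 breaks, S1-N3 drops to a single bond, and C5-C2 rises to a double bond.

As drawn, from left to right, this step is a syn elimination of a sulfilimine over five centres, the nitrogen taking the beta hydrogen, giving an alkene and a sulfenamide.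

From these structures the forecaster reasoned that N3 would act as an internal base toward H5. The forecaster pictured the hydrogen transfer and the carbon-sulfur scission as one concerted event. The forecaster argued that the acyl group on N3 would lower its basicity and raise the barrier. It thought that the weak carbon-sulfur bond would make the cleavage cheap, and it thought that the departing alkene would be a good leaving fragment. The forecaster inferred a single figure from these opposing arguments. The forecaster reasoned that the hydrogen transfer would be the trigger, with H5-N3 changing before the softer C2-S1. It expected the sulfur lone pair to develop only once the hydrogen was on its way. The forecaster expected a central transition state with the hydrogen partly transferred. It expected a path in one stage with no intermediate plateau.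

Two conventions go on the board before we walk the path. Unless the sentence names something else, read every energy as electronic energy at B3LYP-D3(BJ)/def2-SVP in the gas phase and every barrier as measured from the minimum at the reactant end of the path. In all that comes, the bond orders are of Wiberg's kind, in the IAO basis and the charges are IAO charges.

Our eyes go to H5, N3 and C2-S1: once 25% of the stretch of the path in which the bonds change lies behind, the electronic energy at B3LYP-D3(BJ)/def2-SVP in the gas phase has come to 14.6 kcal/mol above the minimum at the reactant end of the path; H5-N3 measures 1.85 Å (bond order 0.09), H5-C5 measures 1.12 Å (0.85), C2-S1 measures 2.05 Å (0.80).

Where does the transition state lie? The transition state lies at 55% of the stretch of the path in which the bonds change.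

How high does that saddle point stand? The calculation gives a 33.9 kcal/mol barrier at ωB97M-V/def2-TZVP//B3LYP-D3(BJ)/def2-SVP in the gas phase, in electronic energy, above the minimum at the reactant end of the path. On the path itself we have a 23.4 kcal/mol barrier at B3LYP-D3(BJ)/def2-SVP in the gas phase, in electronic energy, above the minimum at the reactant end of the path. The blind forecast of 30.0 kcal/mol for the barrier in electronic energy above the minimum at the reactant end of the path at B3LYP-D3(BJ)/def2-SVP in the gas phase proved 6.6 kcal/mol too high.

As for the position of the saddle point, the blind forecast that the transition state would be central holds: early or late is judged here by the bond orders: on average the three forming and breaking bonds have come 45% of their way at the transition state (early under 40%, late over 60%), which makes it central; the place on the way, in per cent of the stretch, is a second measure.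

Do the bonds change together or one after the other? Along the path H5-C5 and H5-N3 change together. We set C2-S1 beside H5-N3: C2-S1 reaches half of its change at 56% of the stretch of the path in which the bonds change, and H5-N3 reaches half of its change at 57% of that stretch. On that pair, the blind forecast that H5-N3 would change before C2-S1 along the path stays open: the calculation does not settle it.

The forecast that the path would run in one stage holds: the path runs in one stage.

We return to H5-N3, H5-C5 and C2-S1: once 97% of the stretch of the path in which the bonds change lies behind, the electronic energy at B3LYP-D3(BJ)/def2-SVP in the gas phase has come to 0.9 kcal/mol above the minimum at the reactant end of the path; H5-N3 measures 1.03 Å (bond order 0.84), H5-C5 measures 1.99 Å (0.05), C2-S1 measures 2.73 Å (0.10).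

At 97% of that stretch the path is not yet at its end: the energy there lies 7.8 kcal/mol above the minimum at the product end of the path. The calculation closes with a reaction energy of -6.9 kcal/mol at B3LYP-D3(BJ)/def2-SVP in the gas phase, in electronic energy, between the minima at the two ends of the path.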